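Student: Where on the path from `Cc1n[nH]c(C)c1C` to `CC1=C(C)C2(C)NN12` does the transition state lie, and how high is it?

Tutor: Let us begin with what the drawing tells us. With labels the step is `C[c:2]1[n:1][nH][c:6](C)[c:7]1C>>C[C:2]1=[C:7](C)[C:6]2(C)N[N:1]12`. The reactant is a five-membered ring holding two neighbouring nitrogen atoms. One of them is N1; the other carries a hydrogen and is bonded to C6. Each of the three ring carbons C2, C7 and C6 bears a methyl group, so every reacting carbon is substituted. N1 and C6 are both bonded to the nitrogen that carries the hydrogen, and they are not bonded to each other.

In the product C6-N1 forms. That new bond makes a ring of three atoms out of N1, C6 and the nitrogen with the hydrogen, and a ring of four atoms out of N1, C2, C7 and C6. The two rings share the new bond. C6 now has four single bonds. The one double bond drawn in the product lies between C2 and C7.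

What would one expect from these structures alone? The forecaster reasoned that the reactant would give up the whole stabilization of its conjugated ring. It reasoned that the product would be destabilized by its two small rings, so the barrier should be very large. The forecaster thought the methyl groups would matter little. The forecaster saw no leaving group, no charge separation and no second bond event, so it expected a single passage through one transition state. The forecaster judged that the product would lie high above the reactant, so the transition state should look like the product.

Now we walk along the path. Two conventions are needed: barriers are counted from the minimum at the reactant end of the path; unless something else is named they are given in electronic energy, in the gas phase, at B3LYP-D3(BJ)/def2-SVP, and bond orders are Wiberg bond orders in the IAO basis and charges are IAO charges.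

The quantity to watch in the molecule is the distance between C6 and N1 across the ring. The calculation finds that at 21% of the stretch of the path in which the bonds change the electronic energy at B3LYP-D3(BJ)/def2-SVP in the gas phase is 106.8 kcal/mol above the minimum at the reactant end of the path, with C6-N1 at 1.91 Å (bond order 0.45). This point is the top of the profile: the transition state lies at 21% of the stretch of the path in which the bonds change. On the position, the blind forecast that the transition state would be late does not hold: judged by how far the bond changes have come, the transition state is early.

How high is that top? The calculation gives a barrier of 106.8 kcal/mol in electronic energy above the minimum at the reactant end of the path at B3LYP-D3(BJ)/def2-SVP in the gas phase. Beside it stands a barrier of 101.6 kcal/mol in electronic energy above the minimum at the reactant end of the path at ωB97M-V/def2-TZVP//B3LYP-D3(BJ)/def2-SVP in the gas phase. As for the height, the blind forecast of 68.0 kcal/mol for the barrier in electronic energy above the minimum at the reactant end of the path at B3LYP-D3(BJ)/def2-SVP in the gas phase came out 38.8 kcal/mol too low.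

Next, look at the same pair of atoms close to the product end, where the three-membered ring is being completed. There, by the calculation, at 92% of the stretch of the path in which the bonds change the electronic energy at B3LYP-D3(BJ)/def2-SVP in the gas phase is 89.4 kcal/mol above the minimum at the reactant end of the path, with C6-N1 at 1.58 Å (bond order 0.88).

One question remains, namely how the bond changes are spread over the path. On this the calculation says that the blind forecast that the path would run in one stage holds: along the path the bonds change in one stage.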